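`Cc1cc([C:3](CSc2nnnn2C2CC2)=[O:2])c(C)n1C1CC1.[IrH+:7]1<-2<-3<-4<-5(<-[NH2:5]CC[N:1]1S(C)(=O)=O)<-[cH-]1[cH]5[cH]2[cH]4[cH]31`

The organic partner is a ketone whose carbonyl carbon C3 is bound to a pyrrole ring and to a methylene group, which leads through sulfur to a tetrazole ring. A cyclopropyl group sits on a ring nitrogen of each, and the pyrrole ring also bears methyl groups on the carbons beside its nitrogen. The step is drawn here: `Cc1cc([C:3](CSc2nnnn2C2CC2)=[O:2])c(C)n1C1CC1.[IrH+:7]1<-2<-3<-4<-5(<-[NH2:5]CC[N:1]1S(C)(=O)=O)<-[cH-]1[cH]5[cH]2[cH]4[cH]31>>Cc1cc([C@H:3](CSc2nnnn2C2CC2)[OH:2])c(C)n1C1CC1.[Ir+:7]<-1<-2<-3<-45(<-[cH]6[cH]4[cH]3[cH]1[cH-]26)[NH:5]CC[N:1]5S(=O)(=O)C`. What happens here is the reduction of a carbonyl group by an iridium hydride and the amine bound beside it. The hydride H7 sits on Ir7, and H5 sits on the amine nitrogen N5, which an ethane bridge joins to the sulfonyl-bearing nitrogen N1. Both energies and geometries were produced by OrbMol v2, which is a neural network potential. At the start Ir7 carries cyclopentadienyl and a mesylated ethylenediamine. The whole is neutral, as the charges drawn on the metal and on its ring cancel. As the drawing has it, C3-H7 and O2-H5 form, and Ir7-H7 and N5-H5 break. The drawn product is a secondary alcohol with a defined configuration at C3, and the iridium partner keeps N1 and N5 as amido nitrogens. At the start and at the end the two molecules form one complex. The drawing leaves several matters open. How does the ketone lie against the metal complex? Do the hydride and the proton travel in step? How far does each ligand nitrogen shift on Ir7? The shape is read first at the metal and the amine, then at the carbonyl. Before the step Ir7-H7 is 1.58 Å, at the saddle point 2.00 Å; N5-H5 is 1.02 Å before the step and 1.10 Å at the saddle point. O2-C3 is 1.23 Å before the step, 1.33 Å in the transition state and 1.42 Å after the step. In the arrangement computed, the aromatic ring on C3 points away from the ring ligand of Ir7. The hydride still bridges metal and carbon at the saddle point, nearer to carbon, while the proton is on the move. At the transition state the angle Ir7-H7-C3 comes to 153°, and the angle N5-H5-O2 measures 165° in the transition state. No length is given for O2-H5 at the saddle, where the method is less certain. C3-H7 passes from 1.20 Å at the transition state to 1.10 Å after the step, and O2-H5 is 0.99 Å after the step. The last readings concern the chelate ring around the metal. Ir7-N5 is 2.10 Å in the transition structure, against 2.12 Å before the step and 1.98 Å after the step, and Ir7-N1 moves from 2.13 Å through 2.03 Å at the transition state to 1.99 Å. The energies come last. OrbMol v2 aims to copy ωB97M-V/def2-TZVPD; a small network taught at that level on similar steps corrected the electronic energies. The electronic energies hold no zero-point energy, and a hydrogen moves in this step. The scale is gas-phase electronic energy, from the starting form. This step carries a barrier that comes to 16.7 kcal/mol. Just one starting conformer and arrangement of the partners was followed. Counted from the start, the final form is 3.4 kcal/mol higher. The alcohol complex faces a barrier of 13.3 kcal/mol for the way back.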